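`C[N:4]=[N+:7]=[N-:2].CC(C)N(C)[C:9]#[N:8]`

Five atoms make up the ring in which the bonds change, N4, N7 and N2 from the azide and C9 and N8 from the cyano group, in the reaction `C[N:4]=[N+:7]=[N-:2].CC(C)N(C)[C:9]#[N:8]>>CC(C)N(C)[c:9]1[n:4](C)[n:7][n:2][n:8]1`. The step drawn here, read from left to right, is a 1,3-dipolar cycloaddition of an organic azide to a cyano group. Two bonds form, N4-C9 and N2-N8, and the product is a five-membered ring of four nitrogen atoms and one carbon atom. In that ring N4 bears the methyl group, and C9 bears the amino nitrogen with its methyl and isopropyl groups.

How high is the barrier to this closure? In which kind of energy is it quoted, and from which starting point? How far apart do the possible values lie for one and the same saddle point?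

The level is ωB97M-V/def2-TZVP//B3LYP-D3(BJ)/def2-SVP in the gas phase, the energies are given in electronic energy and a barrier is counted from the separated molecules, unless something else is named. For the separated partners the calculation finds a 25.6 kcal/mol barrier at ωB97M-V/def2-TZVP//B3LYP-D3(BJ)/def2-SVP in the gas phase, in electronic energy, above the separated molecules.

Zero-point energy is the vibrational energy that a molecule retains even in its lowest vibrational state. That term yields a 26.6 kcal/mol barrier at ωB97M-V/def2-TZVP//B3LYP-D3(BJ)/def2-SVP in the gas phase, in electronic energy with zero-point energy, above the separated molecules. Next in the sequence comes a 25.9 kcal/mol barrier at ωB97M-V/def2-TZVP//B3LYP-D3(BJ)/def2-SVP in the gas phase, in enthalpy, above the separated molecules. The step to free energy brings a 39.3 kcal/mol barrier at ωB97M-V/def2-TZVP//B3LYP-D3(BJ)/def2-SVP in the gas phase, in free energy (harmonic, 1 atm), above the separated molecules. A separate treatment of the low modes leads to a 39.7 kcal/mol barrier at ωB97M-V/def2-TZVP//B3LYP-D3(BJ)/def2-SVP in the gas phase, in free energy (low modes after Grimme, 1 atm), above the separated molecules. Changing the standard state gives a 37.4 kcal/mol barrier at ωB97M-V/def2-TZVP//B3LYP-D3(BJ)/def2-SVP in the gas phase, in free energy (harmonic, 1 M), above the separated molecules. The same change, with the low modes treated separately, gives a 37.8 kcal/mol barrier at ωB97M-V/def2-TZVP//B3LYP-D3(BJ)/def2-SVP in the gas phase, in free energy (low modes after Grimme, 1 M), above the separated molecules.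

From where is the barrier counted? The two partners also form a complex at the reactant end of the path, and this minimum is a second starting point. From that minimum the saddle point stands at a 31.4 kcal/mol barrier at ωB97M-V/def2-TZVP//B3LYP-D3(BJ)/def2-SVP in the gas phase, in electronic energy, above the complex of the two partners. The free-energy count from the same minimum stands at a 34.0 kcal/mol barrier at ωB97M-V/def2-TZVP//B3LYP-D3(BJ)/def2-SVP in the gas phase, in free energy (harmonic, 1 M), above the complex of the two partners.

How far apart do the two starting points lie at the level of the geometries? Counted from the complex of the two partners the barrier in electronic energy at B3LYP-D3(BJ)/def2-SVP in the gas phase is 8.4 kcal/mol higher than counted from the separated molecules. The depth of the complex is no sharp number here: in a double-zeta basis close partners borrow each other's basis functions, and that lowers both the complex and the transition state by a few kcal/mol against the separated molecules.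

Where does the step lead? The step has a -24.9 kcal/mol reaction energy at B3LYP-D3(BJ)/def2-SVP in the gas phase, in electronic energy, between the minima at the two ends of the path. The ring closure shows a -29.1 kcal/mol reaction energy at ωB97M-V/def2-TZVP//B3LYP-D3(BJ)/def2-SVP in the gas phase, in electronic energy, between the minima at the two ends of the path.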